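I start where the forecaster started, with the two drawings and nothing else. The forecaster thought the ring with four nitrogens would be a strong acceptor. It reasoned that the dimethylamino group would make the alkene a strong donor.

I name the players. Partner A is `C[c:10]1[n:1][n:9][cH:8][n:5][n:2]1`, which bears N1, N2, N5, C8, N9 and C10, and partner B is `[CH2:4]=[CH:6]N(C)C`, which bears C4 and C6. As drawn, from left to right, this step is a Diels-Alder reaction of an azine with an alkene.

I read the drawing atom by atom. The ring of partner A has six atoms. C10 carries the methyl group. C8 carries a hydrogen. Two nitrogens stand on each path between them: N1 and N9 on one, N2 and N5 on the other. In partner B, C6 carries the dimethylamino group and C4 is the methylene end.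

Now I commit to the bookkeeping. C10-C4 forms. C8-C6 forms. That makes two new bonds, and nothing breaks. C4-C6 drops to a single bond. C10-N1, C10-N2, N5-C8 and N9-C8 drop to single bonds. N1-N9 rises to a double bond, and N2-N5 rises to a double bond. Three bridges join C10 and C8 in the product: N1 and N9, N2 and N5, C4 and C6. The methyl group stays on C10. The dimethylamino group stays on C6.

Back to the forecast. The forecaster reasoned that C4 would be the nucleophilic end of the alkene. It expected C10-C4 to run ahead of C8-C6. It thought C6 would build positive character for the nitrogen lone pair to stabilize. So C10-C4 should be moderately developed at the saddle point, and C8-C6 should stay long. The forecaster argued that much of the charge would cross before the geometry changed much. It concluded that the transition state would be early. The donor and acceptor pairing should give a small frontier gap, and the barrier above the complex of the two partners should be low.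

I open the calculation with the geometry of the saddle point. I take the two forming bonds one at a time, starting at the carbon with the methyl group. The optimised structure has a C10-C4 distance of 1.93 Å at the transition state. The forecast of 2.12 Å for C10-C4 is 0.19 Å longer than the calculated value.

The bond at C8 is the other one to check. The same structure has a C8-C6 distance of 2.57 Å. The forecast of 2.72 Å for C8-C6 is 0.15 Å longer than the calculated value and counts as a hit.

I need a yardstick for those two distances. For that I take a C10-C4 distance of 1.55 Å at the product end of the path and a C8-C6 distance of 1.60 Å.

Next question: how far have the bonds come? Bond orders are Wiberg bond orders in the IAO basis and charges are IAO charges, at B3LYP-D3(BJ)/def2-SVP. The saddle point has C10-C4 with a bond order of 0.52 at the transition state and C8-C6 with a bond order of 0.15. I check the ring of partner A as well. There I find N2-N5 with a bond order of 1.56 and N1-N9 with a bond order of 1.58. The alkene carbons show C4-C6 with a bond order of 1.34.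

Now I turn bond orders into progress. C10-C4 has covered 55% of the way to its product bond order, and C8-C6 has covered 16% of the way to its product bond order. The two forming bonds have made 36% of their change in bond order on average. The blind forecast that the transition state would be early holds: the saddle point is early.

Next I follow the charge. Partner A has taken up 0.36 e of charge at the transition state, and partner B has given up 0.36 e of charge at the transition state. The frontier orbitals are my next stop. The gap from the HOMO of partner B to the LUMO of partner A at B3LYP-D3(BJ)/def2-SVP, 2.3 eV, is smaller than the gap from the HOMO of partner A to the LUMO of partner B at B3LYP-D3(BJ)/def2-SVP, 7.6 eV.

Now the energy. I want the price of the shape change and the attraction in one line. Energies are given in electronic energy at ωB97M-V/def2-TZVP//B3LYP-D3(BJ)/def2-SVP in the gas phase, unless something else is named, and a barrier is counted from the complex of the two partners. The 24.0 kcal/mol of electronic energy to distort partner A, the 8.8 kcal/mol of electronic energy to distort partner B and the electronic interaction energy of -28.7 kcal/mol between them add up to the barrier of 4.1 kcal/mol in electronic energy above the separated molecules at B3LYP-D3(BJ)/def2-SVP in the gas phase.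

For the whole step, the calculation has a reaction energy of -13.9 kcal/mol in electronic energy between the minima at the two ends of the path at ωB97M-V/def2-TZVP//B3LYP-D3(BJ)/def2-SVP in the gas phase.

Last comes the climb itself, and the calculation puts it at a 16.0 kcal/mol barrier in electronic energy above the complex of the two partners at ωB97M-V/def2-TZVP//B3LYP-D3(BJ)/def2-SVP in the gas phase. The blind forecast of 9.0 kcal/mol for the barrier in electronic energy above the complex of the two partners at ωB97M-V/def2-TZVP//B3LYP-D3(BJ)/def2-SVP in the gas phase lies 7.0 kcal/mol under the calculated value.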